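Look with me at this step, as drawn: `O=C(O)c1ccc2sc(Cn3ccnc3)c([S@:4]([CH2:1][CH:5]=[CH2:3])=[O:9])c2c1>>OC(c1cc2c([S:4][O:9][CH2:3][CH:5]=[CH2:1])c(sc2cc1)Cn1ccnc1)=O`. The forecaster judged the sulfur-carbon bond in the reactant to be weak. The forecaster reasoned that the polarised sulfur-oxygen unit would supply an oxygen that should be electron rich from the beginning. It concluded that little charge separation would be needed.

The drawing shows a [2,3]-sigmatropic shift of an allyl sulfoxide. What can you read off the two drawings? In the reactant, S4 carries O9, the fused ring and the allyl chain through C1. In the product, S4 is bonded to O9, and O9 is bonded to C3. The new bond C3-O9 forms and C1-S4 breaks. S4-O9 becomes a single bond, C5-C1 rises to a double bond, and C3-C5 becomes single.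

And the rest of the molecule? The forecaster reasoned that the benzothiophene could conjugate with the sulfur lone pair of the product and stabilise the transition state slightly. The forecaster judged the remote acid group to have little effect. The neighbouring imidazolylmethyl group might give the reactant a weak contact with the sulfinyl oxygen, and that contact should be partly lost at the saddle point. The forecaster concluded that these effects would roughly cancel. It reasoned that the barrier should therefore rest on the weak bond and the ready oxygen.

What should the transition state look like? The forecaster pictured both partial bonds as long, with a delocalised allyl fragment bridging sulfur and oxygen.

Now, what does the calculation say? Both energies and geometries rest on OrbMol v2, a neural network potential. Keep in mind that barriers start from the starting minimum, as gas-phase electronic energy.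

What is the balance between the two sides? You get a reaction energy that comes to -1.6 kcal/mol between the two end minima. And how high is the climb? The reactant faces a 25.3 kcal/mol barrier. The blind forecast of 19.5 kcal/mol for the barrier was 5.8 kcal/mol too low. The path started from one initial conformer.

Turn now to the geometry of the saddle point. The bond orders are of Wiberg's kind, by GFN2-xTB. How far have the two drawn bonds changed there? The saddle point carries C3-O9 with a bond order of 0.35 in the transition structure and C1-S4 with a bond order of 0.36. Three further bonds show S4-O9 with a bond order of 1.58, C5-C1 with a bond order of 1.50 and C3-C5 with a bond order of 1.44.

What about the distances? Take the bond that breaks: the reactant shows a C1-S4 length of 1.84 Å at the start of the path, and the saddle point shows C1-S4 at 2.41 Å at the transition state. The forecast of 2.35 Å for C1-S4 ended up 0.06 Å too short. And the bond that forms? The saddle point has a C3-O9 distance of 1.99 Å at the saddle, and the product has C3-O9 of length 1.44 Å at the path's end. The blind guess of 2.10 Å for C3-O9 at the saddle came out 0.11 Å too long. The potential was fitted to ωB97M-V with def2-TZVPD. The energy of the saddle point was lowered by three tenths of a kcal/mol, to agree with DFT on related steps. The gas-phase reaction energy does not settle the direction: in solution an allylic sulfoxide is usually more stable than its sulfenate, though less so with an electron-poor ring on sulfur.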